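Student: In `O=C[CH2:3][CH2:2][CH2:4][OH:9]>>O=C[CH:3]=[CH2:2].[H][H].[O:9]=[CH2:4]`, which bonds have to be made and broken, and how is the barrier of this step corrected?

Tutor: H9-H3 forms, while C3-H3, C4-C2 and O9-H9 break. A hydrogen-hydrogen bond forms, a carbon-carbon bond breaks, a carbon-hydrogen bond breaks, a hydrogen-oxygen bond breaks, a carbon-carbon single bond becomes a double bond and a carbon-oxygen single bond becomes a double bond: this pattern the step shares with the other members of its class, steps that start from one molecule, all from two public data sets, all recomputed at one level. The sorting looks at the changing bonds and at which of them share an atom, at nothing beyond in the molecule; the members hold up to 8 non-hydrogen atoms. The one molecule at the start is `O=C[CH2:3][CH2:2][CH2:4][OH:9]`, a chain of four carbons with an aldehyde group at one end and a hydroxyl group at the other. C3 stands next to the aldehyde carbon and bears H3 beside a second hydrogen. C2 is a methylene group between C3 and C4. C4 is a methylene group that bears O9, and O9 bears H9, the hydroxyl hydrogen. At the saddle point the reacting atoms form a ring of six atoms: H3, C3, C2, C4, O9 and H9. The right side of the reaction holds three molecules. In `O=C[CH:3]=[CH2:2]`, C2-C3 rises to a double bond beside the aldehyde group, C3 now bears a single hydrogen, and C2 is a methylene end. The hydrogen molecule `[H][H]` is made of H9 and H3. In `[O:9]=[CH2:4]`, O9-C4 rises to a double bond, and O9 now bears C4 alone. Both barriers count from the minimum at the reactant end of the path, at B3LYP-D3(BJ)/def2-SVP in the gas phase, with geometries and harmonic frequencies of that level; in this class one molecule passes through the saddle point. To the electronic barrier is added the change in zero-point energy, the energy that a molecule's vibrations keep even at absolute zero. This step's barrier goes from 82.3 kcal/mol in electronic energy to 75.2 kcal/mol with zero-point energy: by -7.1 kcal/mol. Over 41 counted steps of the class: a median correction of -7.3 kcal/mol, -8.4 kcal/mol to -6.2 kcal/mol for four in five; this step's correction lies inside that range. On a further step of the class take 7.3 kcal/mol off the electronic barrier and keep a margin of 1.1 kcal/mol: that held in at least four of five counted steps. Tried on this step: 82.3 kcal/mol with 7.3 kcal/mol taken off comes to 75.0 kcal/mol; the calculation gives 75.2 kcal/mol: 0.2 kcal/mol off, inside the margin. B3LYP-D3(BJ)/def2-SVP puts this step's electronic barrier too low: on the same geometries ωB97M-V/def2-TZVP gives 92.1 kcal/mol.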